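`[H]/N=[C:6](\[NH:9]O)[NH:3][CH:1]=C`

Four atoms carry the whole change: C1, N3, C6 and N9, and at the saddle point the reacting atoms form a ring of four. Before any energy is quoted, what does the drawing itself say? The reactant `[H]/N=[C:6](\[NH:9]O)[NH:3][CH:1]=C` has a central carbon C6 that holds the vinyl-bearing nitrogen N3 on one side and the hydroxyl-bearing nitrogen N9 on the other. The products are `C=[CH:1][NH:9]O` and `N=[C:6]=[NH:3]`. Reading one against the other, N9-C1 forms, N3-C1 breaks and N9-C6 breaks. The vinyl carbon C1 thus passes from one nitrogen to the other, and C6 leaves with N3 in the second fragment.

What has to be known next? How high is the saddle point above the reactant, and how does that figure depend on the level at which it is evaluated? An energy means nothing until its convention is fixed. Here barriers are counted from the minimum at the reactant end of the path; unless something else is named they are given in electronic energy, in the gas phase, at B3LYP-D3(BJ)/def2-SVP. The saddle point and the minima on both sides were optimised at B3LYP-D3(BJ)/def2-SVP, and every other level is a single point on those structures.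

At the level of the geometries, the step shows a 75.5 kcal/mol barrier in electronic energy above the minimum at the reactant end of the path at B3LYP-D3(BJ)/def2-SVP in the gas phase. What remains when the dispersion term is left out? The answer is a 76.3 kcal/mol barrier in electronic energy above the minimum at the reactant end of the path at B3LYP/def2-SVP//B3LYP-D3(BJ)/def2-SVP in the gas phase. And with the other level named for this step? There the result is a 74.3 kcal/mol barrier in electronic energy above the minimum at the reactant end of the path at ωB97M-V/def2-TZVP//B3LYP-D3(BJ)/def2-SVP in the gas phase.

Is the product side above or below the reactant? At the level of the geometries the path has a reaction energy in electronic energy between the minima at the two ends of the path at B3LYP-D3(BJ)/def2-SVP in the gas phase that comes to 19.9 kcal/mol. The single points give a reaction energy in electronic energy between the minima at the two ends of the path at B3LYP/def2-SVP//B3LYP-D3(BJ)/def2-SVP in the gas phase that comes to 18.1 kcal/mol, and then a reaction energy in electronic energy between the minima at the two ends of the path at ωB97M-V/def2-TZVP//B3LYP-D3(BJ)/def2-SVP in the gas phase that comes to 19.4 kcal/mol.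

Only now the shifts. As for dispersion, at B3LYP-D3(BJ)/def2-SVP, in electronic energy, the D3(BJ) dispersion term moves the barrier, counted from the minimum at the reactant end of the path, by 0.8 kcal/mol, which counts as about the same. As for the remaining level, in electronic energy in the gas phase, the change from B3LYP-D3(BJ)/def2-SVP to ωB97M-V/def2-TZVP//B3LYP-D3(BJ)/def2-SVP lowers the barrier, counted from the minimum at the reactant end of the path, by 1.2 kcal/mol.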